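Let us put the drawing on the board and take our time with it: `O=C1CC[N+:7](=[CH2:5])[N-:2]1.CC[C:4]#[CH:9]>>CC[C:4]1=[CH:9][CH2:5][N:7]2CCC(=O)[N:2]21`. On seeing these structures the forecaster thought that the anionic nitrogen N2 would be delocalized into the neighbouring carbonyl group; that should lower its nucleophilicity and raise the barrier.

As drawn, from left to right, this step is a 1,3-dipolar cycloaddition of an azomethine imine to an alkyne.

Partner A is `[CH2:5]=[N+:7]1CCC(=O)[N-:2]1`, which bears N2, C5 and N7, and partner B is `[CH:9]#[C:4]CC`, which bears C4 and C9. Let us read the drawing together. Partner A carries a five-membered ring with a carbonyl group in it. C5 is the methylene carbon on the ring nitrogen N7, and N2 is the negatively charged ring nitrogen between N7 and the carbonyl carbon. Partner B is a terminal alkyne: C9 carries the hydrogen and C4 carries the ethyl group. Two bonds form, C5-C9 and N2-C4. C5-N7 drops to a single bond, and the triple bond C9-C4 stands as a double bond in the product.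

Now we go back to the forecaster's line of thought. The forecaster judged that the alkyne would be unactivated and that neither partner would be strongly polarized toward the other. It reasoned that C9 should be the electron-richer alkyne carbon and should bond first to the electrophilic carbon C5. The forecaster expected C5-C9 to be the shorter forming bond at the transition state. N2-C4 should lag behind and stay the longer one, with the delocalized nitrogen at one end and the substituted alkyne carbon at the other. The forecaster assumed that the linear alkyne would have to bend on the way. The forecaster concluded that the transition state would be early because both forming bonds should still be longer than single bonds there. The forecaster argued that the barrier should come from that delocalized nitrogen and that unactivated alkyne together. It concluded with one figure for the barrier and one length for each forming bond.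

We leave the expectations here and go to the calculation. The saddle point it locates has a single imaginary frequency of 384i cm-1. We start with the bond at the methylene end, where the optimised structure shows C5-C9 at 2.14 Å at the transition state. On that distance, the forecast of 2.15 Å for C5-C9 is 0.01 Å longer than the calculated value and counts as a hit. Now the second new bond: the same structure has N2-C4 at 2.39 Å. The forecast of 2.45 Å for N2-C4 is 0.06 Å longer than the calculated value and counts as a hit. For scale, the path closes with C5-C9 at 1.51 Å at the product end of the path and N2-C4 at 1.40 Å. We can also watch the atoms move across the saddle point. C5-C9 makes up 77% of the stretching of the two forming bonds in the imaginary mode, and N2-C4 makes up 23% of the stretching of the two forming bonds in the imaginary mode.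

From lengths we go to bond orders: by bond order is meant the Wiberg bond order in the IAO basis, by charge the IAO charge, at B3LYP-D3(BJ)/def2-SVP. The two new bonds stand at a C5-C9 bond order of 0.36 at the transition state and an N2-C4 bond order of 0.21. The two multiple bonds of the drawing carry a C5-N7 bond order of 1.39 and a C9-C4 bond order of 2.50. C5-C9 has covered 35% of the way to its product bond order, and N2-C4 has covered 20% of the way to its product bond order. The two forming bonds have made 27% of their change in bond order on average. As for the look of this saddle point, the blind forecast that the transition state would be early holds: the transition state is early. The path has a single stage.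

Energies come now, and we fix our terms for them. Unless something else is named, an energy here is an electronic energy at ωB97M-V/def2-TZVP on geometries from B3LYP-D3(BJ)/def2-SVP in the gas phase and a barrier is counted from the separated molecules. Let us write the frontier orbitals on the board. Partner A has the HOMO of partner A at -6.2 eV at B3LYP-D3(BJ)/def2-SVP and the LUMO of partner A at -1.7 eV at B3LYP-D3(BJ)/def2-SVP. Partner B has the HOMO of partner B at -7.3 eV at B3LYP-D3(BJ)/def2-SVP and the LUMO of partner B at 1.0 eV at B3LYP-D3(BJ)/def2-SVP. The gap from the HOMO of partner B to the LUMO of partner A at B3LYP-D3(BJ)/def2-SVP, 5.6 eV, is smaller than the gap from the HOMO of partner A to the LUMO of partner B at B3LYP-D3(BJ)/def2-SVP, 7.3 eV.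

For the whole step, from one side of the arrow to the other, the calculation gives a reaction energy of -60.3 kcal/mol at ωB97M-V/def2-TZVP//B3LYP-D3(BJ)/def2-SVP in the gas phase, in electronic energy, between the separate, relaxed molecules of the two sides.

Then the climb, split up by partner. The 11.4 kcal/mol of electronic energy to distort partner A, the 9.3 kcal/mol of electronic energy to distort partner B and the electronic interaction energy of -16.6 kcal/mol between them add up to the barrier of 4.1 kcal/mol in electronic energy above the separated molecules at B3LYP-D3(BJ)/def2-SVP in the gas phase. The height we came for is an 8.9 kcal/mol barrier at ωB97M-V/def2-TZVP//B3LYP-D3(BJ)/def2-SVP in the gas phase, in electronic energy, above the separated molecules. The blind forecast of 19.0 kcal/mol for the barrier in electronic energy above the separated molecules at ωB97M-V/def2-TZVP//B3LYP-D3(BJ)/def2-SVP in the gas phase lies 10.1 kcal/mol over the calculated value.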